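Let us put both on the board. On the left we write `C/[N:3]=[N:4]/[N:8](C)[C:5](=O)O>>C/[N:3]=[N+:4](\[C:5](=O)O)[N-:8]C`, and on the right `[H]/N=[C:12]1\[O:2][CH2:6][CH2:9]1>>[O:2]=[CH2:6].N=[C:12]=[CH2:9]`. Do the barriers of these two keep their order and their distance from each other on the way from electronic energy to free energy?

We leave that question standing and read the drawings. The first reaction starts from `C/[N:3]=[N:4]/[N:8](C)[C:5](=O)O`. It is an open chain of three nitrogen atoms. N3 carries a methyl group and is joined to N4 by a double bond. N4 is joined by a single bond to N8. N8 bears two groups, a methyl group and the carboxylic acid group whose carbon is C5. What moves is that acid group as a whole. N8-C5 breaks and C5-N4 forms, which takes the carbon from one nitrogen to its neighbour in the chain. The carbonyl oxygen and the hydroxyl group ride along on C5 and stay bonded to it throughout. In the product `C/[N:3]=[N+:4](\[C:5](=O)O)[N-:8]C` N4 has three neighbours, N3, N8 and C5, and is drawn with a formal positive charge. N8 keeps its methyl group and its link to N4 and is drawn with a formal negative charge. The double bond between N3 and N4 is drawn double on both sides of the arrow. What is there at the end that was absent at the start is a pair of opposite formal charges on adjacent nitrogen atoms, within one molecule that holds all the atoms it began with.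

Now the right-hand side. The second reaction starts from `[H]/N=[C:12]1\[O:2][CH2:6][CH2:9]1`. This molecule is a four-membered ring. Going round it we meet O2, C6, C9 and C12, and C12 is bonded back to O2. C6 and C9 are methylene groups. C12 also carries, outside the ring, a double bond to a nitrogen that bears one hydrogen. Two ring bonds that share no atom are given up: C9-C6 breaks and C12-O2 breaks. The other two ring bonds stay and change their order: C6-O2 rises to a double bond, and C12-C9 rises to a double bond. The ring comes apart into two fragments. `[O:2]=[CH2:6]` is formaldehyde, built from O2 and C6. `N=[C:12]=[CH2:9]` is a ketenimine, in which C12 holds two double bonds, one to C9 and one to the nitrogen. At the transition state the reacting atoms form a ring of four atoms, the same four that make up the ring of the starting molecule.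

Where are the two alike, read off the board? Each starts from one small molecule that contains a double bond to nitrogen. Each breaks a bond to a carbon that holds a double bond to a heteroatom. In each the hydrogen atoms stay on the atoms that carry them. And where do they part? On the left we have a chain, on the right a ring. On the left one bond forms and one breaks, and formal charges appear. On the right two bonds break, none forms, and both products are drawn free of formal charge. On the left the change runs along nitrogen atoms, on the right round carbon and oxygen. On the count of molecules and on the hydrogens, the second reaction's one reactant molecule ends as two molecules, the first reaction's stays one; in neither is a hydrogen among the atoms whose bonds form or break.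

Now we need energies, and a convention for them. Each barrier is counted from the minimum at the reactant end of the path; all stand at ωB97M-V/def2-TZVP on geometries from B3LYP-D3(BJ)/def2-SVP in the gas phase. The frequencies at B3LYP-D3(BJ)/def2-SVP give the zero-point and thermal terms; the temperature is 298.15 K. The first reaction's barrier in kcal/mol: electronic energy 63.3; with zero-point energy 61.1; enthalpy 61.1; free energy (harmonic, 1 atm) 61.1; free energy (low modes after Grimme, 1 M) 61.2. The second reaction's barrier in kcal/mol: electronic energy 66.0; with zero-point energy 61.0; enthalpy 61.9; free energy (harmonic, 1 atm) 60.2; free energy (low modes after Grimme, 1 M) 60.2.

We go through the steps in turn, starting with the zero-point energy: adding zero-point energy moves the second reaction's barrier by -5.0 kcal/mol and the first reaction's by -2.2 kcal/mol: the second reaction's step is the lower by 2.8 kcal/mol. For the step that comes behind the enthalpy, from enthalpy to free energy (harmonic, 1 atm) the first reaction's barrier shifts by 0.0 kcal/mol and the second reaction's by -1.7 kcal/mol; 1.7 kcal/mol lies between the two steps, and the higher one is the first reaction's. How do these zero-point steps sit among other computed reactions of the same kind? For the rearrangement on the left, among the 5,363 computed reactions in which one molecule stays one the zero-point step has a median of -2.2 kcal/mol and its first and last tenth at -3.9 kcal/mol and -0.9 kcal/mol: the first reaction's, -2.2 kcal/mol, lies between these two tenths. For the ring cleavage on the right, among the 1,588 computed reactions in which one molecule ends as more the zero-point step has a median of -4.2 kcal/mol and its first and last tenth at -6.1 kcal/mol and -2.3 kcal/mol: the second reaction's, -5.0 kcal/mol, lies between these two tenths. What does the change of standard state do? From 1 atm to 1 M neither free-energy barrier moves: in each reaction one species becomes one saddle point. That brings us back to the question at the top of the board: the second reaction's barrier is the higher by 2.7 kcal/mol in electronic energy and the lower by 1.0 kcal/mol in free energy (low modes after Grimme, 1 M): the two have changed places. Looking once again at the zero-point energy, the zero-point step is the lower for the reaction whose molecule ends as more, as in 66 of 100 pairs of this kind.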